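`CO[C:2]([CH:3]=[CH2:7])=[CH2:1].O=C1C=CC(=O)[CH:5]=[C:8]1Cl`

What does exchanging the group on C2 of the diene, methoxy against fluoro, do to the barrier and to the transition state of this cycloaddition?

Both reactions share the dienophile `O=C1C=CC(=O)[C:8](Cl)=[CH:5]1`, with its chlorine on C8 and its hydrogen on C5, and both dienes have the same chain of four carbons, C1, C2, C3 and C7. Drawn for the methoxy member, the reaction is `CO[C:2]([CH:3]=[CH2:7])=[CH2:1].O=C1C=CC(=O)[CH:5]=[C:8]1Cl>>CO[C:2]1=[CH:3][CH2:7][C@H:5]2C(=O)C=CC(=O)[C@@:8]2(Cl)[CH2:1]1`. In each member two bonds form, C7-C5 and C1-C8, and a six-membered ring closes. As drawn, C3-C2 rises to a double bond, while C7-C3, C2-C1 and C5-C8 each drop to a single bond.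

One group differs. The diene `[CH2:7]=[CH:3][C:2](=[CH2:1])OC` carries the methoxy group on C2, and the diene `[CH2:7]=[CH:3][C:2](=[CH2:1])F` carries the fluoro group on that carbon. C2 gets no new bond to another carbon; its neighbour C1 does, and C7, the other diene carbon that gets one, lies two bonds away from C2. How high is the barrier for each member? How long is each forming bond at each transition state? Where does the step end?

The energies follow one convention: the level is ωB97M-V/def2-TZVP//B3LYP-D3(BJ)/def2-SVP in the gas phase and the energies are given in electronic energy, unless something else is named; a barrier is counted from the separated molecules. Each member's transition state is the exo one; the endo paths are not compared here. Turning to the barrier, from the fluoro member to the methoxy member the barrier in electronic energy above the separated molecules at ωB97M-V/def2-TZVP//B3LYP-D3(BJ)/def2-SVP in the gas phase goes down by 1.4 kcal/mol, from 18.6 kcal/mol to 17.2 kcal/mol.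

Now the transition states, one bond at a time. The group stands next to C1. The bond to look at next is C1-C8. In the optimised structures, C1-C8 at the transition state of the methoxy member, 2.21 Å, is shorter than that bond at the transition state of the fluoro member, 2.30 Å. At the other end of the diene stands C7-C5, and there C7-C5 at the transition state of the fluoro member, 2.17 Å, is shorter than that bond at the transition state of the methoxy member, 2.22 Å. Set side by side inside the fluoro member, C7-C5 at the transition state of the fluoro member, 2.17 Å, is shorter than C1-C8, 2.30 Å. For the methoxy member, C7-C5 at the transition state of the methoxy member, 2.22 Å, and C1-C8, 2.21 Å, are about the same.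

The next measure is the bond order, and bond orders are Wiberg bond orders in the IAO basis, at B3LYP-D3(BJ)/def2-SVP. How far have the two forming bonds come? The mean share of their change in bond order that the two forming bonds have made at the transition state of the fluoro member, 36%, and that at the transition state of the methoxy member, 37%, are about the same, and the transition state is early in both members. How evenly do they change? The synchronicity at the transition state of the methoxy member, 0.99, is larger than that at the transition state of the fluoro member, 0.90.

Then the end of the step. The methoxy member has the product `COC1=CC[C@H]2C(=O)C=CC(=O)[C@@]2(Cl)C1` and shows a reaction energy for the methoxy member of -46.2 kcal/mol in electronic energy between the separate, relaxed molecules of the two sides at ωB97M-V/def2-TZVP//B3LYP-D3(BJ)/def2-SVP in the gas phase. The fluoro member has the product `O=C1C=CC(=O)[C@@]2(Cl)CC(F)=CC[C@@H]12` and shows a reaction energy for the fluoro member of -45.2 kcal/mol in electronic energy between the separate, relaxed molecules of the two sides at ωB97M-V/def2-TZVP//B3LYP-D3(BJ)/def2-SVP in the gas phase.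

The method that optimised the geometries has its own pair of barriers: the barrier in electronic energy above the separated molecules at B3LYP-D3(BJ)/def2-SVP in the gas phase for the fluoro member, 12.3 kcal/mol, is higher than that for the methoxy member, 9.7 kcal/mol.

Does the barrier go along with the C1-C8 distance at the transition state here?

In this pair the lower barrier in electronic energy above the separated molecules at ωB97M-V/def2-TZVP//B3LYP-D3(BJ)/def2-SVP in the gas phase goes with the shorter C1-C8 distance at the transition state.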